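`O=c1o[cH:8][cH:9][cH:5][c:4]1Cl.[CH:1]#[CH:6]`

Look at one position today: the group on C6, a carbon of the alkyne partner. Seven groups are tried there: hydrogen, dimethoxyboryl, tert-butyl, bromo, 2-pyridyl, methylthio and 2-thienyl. The other partner, `O=c1occcc1Cl`, is the same molecule in all seven reactions, and you can keep its atoms in your head from here on.

Here is the hydrogen member as drawn: `O=c1o[cH:8][cH:9][cH:5][c:4]1Cl.[CH:1]#[CH:6]>>O=C1O[C@@H:8]2[CH:9]=[CH:5][C@@:4]1(Cl)[CH:1]=[CH:6]2`. What happens to the atoms? Read the labels with me. The ring of the chlorinated partner has six atoms: the ring oxygen, the carbonyl carbon, then C4, C5, C9 and C8. C4 carries the chlorine and stands next to the carbonyl carbon. C8 stands next to the ring oxygen. The four carbons C4, C5, C9 and C8 make up the diene, with C4 and C8 at its ends, and the alkyne brings C1 and C6 across those ends. Two bonds form, C4-C1 and C8-C6, and no bond breaks. Inside the old ring, C4-C5 and C9-C8 drop to single bonds, and C5-C9 rises to a double bond. C1-C6 goes from a triple bond to a double bond. The product, `O=C1O[C@H]2C=C[C@]1(Cl)C=C2`, holds a new ring of six carbons, bridged by the ester group.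

Where does the varied group sit in all this? It stays on C6 in every member, and C6 is the alkyne carbon that binds C8, the carbon beside the ring oxygen. C1 keeps its hydrogen and binds C4, the carbon with the chlorine. The group therefore stands directly on a reacting atom, and in each product it sits on a carbon of the new double bond.

How do the groups sort as drawn? Sort them by the atom bonded to C6. In the hydrogen member that atom is hydrogen. In three members it is carbon: tert-butyl, `C#CC(C)(C)C`, where this carbon bears three methyl groups, and the two ring groups, 2-pyridyl, `C#Cc1ccccn1`, and 2-thienyl, `C#Cc1cccs1`, where it is a ring carbon next to the ring nitrogen or the ring sulfur. In the remaining three it is another element: boron in dimethoxyboryl, `C#CB(OC)OC`, sulfur in methylthio, `C#CSC`, and bromine in bromo, `C#CBr`. Keep these three sorts in mind as the numbers arrive.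

Two questions are open. How high is the barrier for each group? And which other quantity changes from member to member along with it?

Before the barriers, one convention: unless something else is named, an energy here is an electronic energy at ωB97M-V/def2-TZVP on geometries from B3LYP-D3(BJ)/def2-SVP in the gas phase, and a barrier is counted from the separated molecules. How high is the climb, then? In rising order of the barrier in electronic energy above the separated molecules at ωB97M-V/def2-TZVP//B3LYP-D3(BJ)/def2-SVP in the gas phase: the 2-pyridyl member, 18.7 kcal/mol, and the dimethoxyboryl member, 19.0 kcal/mol, and the methylthio member, 19.4 kcal/mol, about the same; the bromo member, 21.7 kcal/mol, and the hydrogen member, 21.9 kcal/mol, and the tert-butyl member, 22.3 kcal/mol, and the 2-thienyl member, 22.6 kcal/mol, about the same. The spread comes to a range of 3.9 kcal/mol between the lowest and the highest value of the barrier in electronic energy above the separated molecules at ωB97M-V/def2-TZVP//B3LYP-D3(BJ)/def2-SVP in the gas phase in the series.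

Now for bonds and atoms, where a second convention applies: the charges are IAO charges and the bond orders are of Wiberg's kind, in the IAO basis, at B3LYP-D3(BJ)/def2-SVP. Where on the path does the saddle point stand? The transition state is early in all seven members. Which of the two new bonds has come further? Take the boron group: C4-C1 has covered 40% of the way to its product bond order at the transition state of the dimethoxyboryl member, and C8-C6 has covered 35% of the way to its product bond order. Now take bromine: C4-C1 has covered 29% of the way to its product bond order at the transition state of the bromo member, and C8-C6 has covered 35% of the way to its product bond order. Among the others, C8-C6 and C4-C1 are about equally far along at the transition state of the tert-butyl member, and C4-C1 and C8-C6 are about equally far along at the transition state of the 2-thienyl member. Sulfur bound directly to the alkyne gives one more case: C8-C6 and C4-C1 are about equally far along at the transition state of the methylthio member.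

Next, the energy of the whole reaction, one sort of group at a time. Begin with the plain case, where the calculation arrives at a reaction energy for the hydrogen member of -39.1 kcal/mol in electronic energy between the separate, relaxed molecules of the two sides at ωB97M-V/def2-TZVP//B3LYP-D3(BJ)/def2-SVP in the gas phase. Among the carbon-bound groups you meet a reaction energy for the tert-butyl member of -39.2 kcal/mol in electronic energy between the separate, relaxed molecules of the two sides at ωB97M-V/def2-TZVP//B3LYP-D3(BJ)/def2-SVP in the gas phase. Beside it stands a reaction energy for the 2-pyridyl member of -42.6 kcal/mol in electronic energy between the separate, relaxed molecules of the two sides at ωB97M-V/def2-TZVP//B3LYP-D3(BJ)/def2-SVP in the gas phase. The sulfur ring gives a reaction energy for the 2-thienyl member of -39.1 kcal/mol in electronic energy between the separate, relaxed molecules of the two sides at ωB97M-V/def2-TZVP//B3LYP-D3(BJ)/def2-SVP in the gas phase. Turn to the other elements on C6, and boron gives a reaction energy for the dimethoxyboryl member of -34.9 kcal/mol in electronic energy between the separate, relaxed molecules of the two sides at ωB97M-V/def2-TZVP//B3LYP-D3(BJ)/def2-SVP in the gas phase. Sulfur gives a reaction energy for the methylthio member of -41.0 kcal/mol in electronic energy between the separate, relaxed molecules of the two sides at ωB97M-V/def2-TZVP//B3LYP-D3(BJ)/def2-SVP in the gas phase. Bromine gives a reaction energy for the bromo member of -43.6 kcal/mol in electronic energy between the separate, relaxed molecules of the two sides at ωB97M-V/def2-TZVP//B3LYP-D3(BJ)/def2-SVP in the gas phase. Does the reaction energy go along with the barrier here?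

Among the seven members, in six of the eleven pairs that differ in both, the lower barrier in electronic energy above the separated molecules at ωB97M-V/def2-TZVP//B3LYP-D3(BJ)/def2-SVP in the gas phase goes with the lower reaction energy between the separate, relaxed molecules of the two sides, in the other five with the higher: the two do not go one way together; in one further pair the barrier differs though the reaction energy does not.

Turn now to C6 itself, the atom that carries the group. In rising order of the charge on C6 at the reactant end of the path: the hydrogen member, -0.22 e, and the methylthio member, -0.21 e, about the same; the bromo member, -0.18 e, and the dimethoxyboryl member, -0.17 e, about the same; the 2-thienyl member, -0.04 e, and the 2-pyridyl member, -0.03 e, and the tert-butyl member, -0.03 e, about the same. Across the series the barrier in electronic energy above the separated molecules at ωB97M-V/def2-TZVP//B3LYP-D3(BJ)/def2-SVP in the gas phase shows no usable straight-line relation with the charge on C6 at the reactant end of the path.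

And the same atom at the saddle point? Start with three members: the calculation places -0.20 e on C6 at the transition state of the hydrogen member, -0.20 e on C6 at the transition state of the methylthio member and -0.18 e on C6 at the transition state of the bromo member. The group with boron gives -0.16 e on C6 at the transition state of the dimethoxyboryl member. The three carbon-bound groups give -0.06 e on C6 at the transition state of the 2-pyridyl member, -0.05 e on C6 at the transition state of the 2-thienyl member and -0.04 e on C6 at the transition state of the tert-butyl member. Does the charge on C6 at the transition state go along with the barrier?

Among the seven members, in four of the seven pairs that differ in both, the lower barrier in electronic energy above the separated molecules at ωB97M-V/def2-TZVP//B3LYP-D3(BJ)/def2-SVP in the gas phase goes with the more negative charge on C6 at the transition state, in the other three with the less negative: the two do not go one way together; in five further pairs the barrier differs though that charge does not.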